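In `CC(C)(C)/[CH:6]=[O+:8]/[BH-:4](C)C>>CC(C)(C)[CH2:6][O:8][B:4](C)C`, the bond to make is H4-C6 and the bond to break is B4-H4: hydrogen H4 leaves boron B4 and arrives at carbon C6. The reactant is one species, pivalaldehyde and dimethylborane joined through a bond between the carbonyl oxygen O8 and boron B4. As drawn, it carries a positive formal charge on O8 and a negative formal charge on B4, and it is neutral overall. B4 has four neighbours: O8, H4 and two methyl groups. C6 is the formyl carbon, bearing one hydrogen, a tert-butyl group and a double bond to O8. In the product, a neutral borinic ester, C6-O8 drops to a single bond. C6 now bears the former H4 as its second hydrogen, B4 now bears three substituents, and neither O8 nor B4 has a formal charge.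

A card (the numbers of one class's reactions, counted together) of this reaction's class rests on 33 reactions that we have computed ourselves; each is, as drawn, a hydride shift from boron to carbon in the Lewis adduct of a borane and a carbonyl compound; they all start from the adduct of an aldehyde whose formyl group stands on a saturated carbon or an aromatic ring, or a ketone, and borane or dimethylborane, and have their barrier counted from that adduct, not from the free reactants. Electronic energies throughout, at ωB97M-V/def2-TZVP//B3LYP-D3(BJ)/def2-SVP in the gas phase; barriers are measured from the minimum at the reactant end of the path. Eight of ten barriers of the card lie between 10.3 kcal/mol and 14.2 kcal/mol; the median is 13.2 kcal/mol. On its own members, one left out at a time, the card's estimate errs by 1.3 kcal/mol on the mean and stays within two kcal/mol for 82% of them. The card's estimate for this reaction, made without it, comes to 13.3 kcal/mol. The barrier that the calculation finds for this reaction is 11.9 kcal/mol. Among the card's barriers this one lies inside the span that holds eight of ten. Estimate and calculation lie 1.4 kcal/mol apart, the estimate too high; on the mean the card errs by 1.3 kcal/mol, so this miss is about as large. At the saddle point, H4-C6: between 1.92 Å and 2.11 Å in eight of ten of the card's reactions, 1.99 Å by the card's estimate, 1.95 Å in the calculation; B4-H4: between 1.24 Å and 1.26 Å in eight of ten of the card's reactions, 1.25 Å by the card's estimate, 1.26 Å in the calculation.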